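Which groups sit on the reacting atoms in `CC(=O)[N-:6]/[N+:1](C)=[N:2]/C.C1CC1[CH:5]=[CH2:8]>>CC(=O)[N:6]1[N:1](C)[N:2](C)[C@@H:5](C2CC2)[CH2:8]1`? The partner on the left is a chain of three nitrogens. N6 carries the acetyl group and a formal negative charge, N1 in the middle carries a methyl group and a formal positive charge, and N2 at the far end carries the second methyl group. In the alkene, C5 carries the cyclopropyl group and one hydrogen, and C8 is the methylene end with two hydrogens.

Where are the multiple bonds that can open? The chain has its double bond between N1 and N2, and N6 is joined to N1 by a single bond. C5-C8 is the double bond of the alkene, next to the three-membered ring.

Which end meets which? The chain offers N6 and N2 as its ends, and the alkene offers C5 and C8. The product as drawn answers this: N2 is bound to C5, the carbon with the cyclopropyl group, and N6 is bound to C8, the methylene end. So the nitrogen with the methyl group meets the substituted carbon, and the nitrogen with the acetyl group meets the unsubstituted one.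

What comes out? The product, `CC(=O)[N:6]1[CH2:8][C@H:5](C2CC2)[N:2](C)[N:1]1C`, holds a five-membered ring of three nitrogens and two carbons. The chain gives three of the ring atoms and the alkene gives two. The three-membered ring of the cyclopropyl group is drawn intact on both sides, and C5 is now a stereocentre.

What happens to the formal charges? N6 had two bonds and now has three, N1 has three single bonds in place of a double and two singles, and neither bears a formal charge in the product. Two bonds form in this one step, no bond breaks, and the saddle point of the step has the endo shape.

How high is that saddle point?

No structure was relaxed in a solvent: each number there rests on single points at the gas-phase geometries and is set against the gas phase; energies are electronic, at B3LYP-D3(BJ)/def2-SVP, the barrier counted from the complex of the two partners; 0.5 kcal/mol or less counts as about the same. The calculation gives a barrier of 16.7 kcal/mol in the gas phase.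

The conductor-like model raises the barrier by 0.9 kcal/mol in acetonitrile and raises it by 0.6 kcal/mol in toluene. SMD raises the barrier by 1.1 kcal/mol in acetonitrile and raises it by 0.6 kcal/mol in toluene. Which of the two continuum models is used, the conductor-like one or SMD, moves the barrier by no more than 0.5 kcal/mol for either solvent.

Charges are IAO charges. The labelled atoms are the three chain nitrogens N6, N1 and N2 and the two alkene carbons C5 and C8: N2-C5 and N6-C8 form, N2-N1 drops to a single bond, and C5-C8 drops to a single bond. Signs aside, the labelled atoms bear 0.33 e less charge at the transition state than at the reactant end of the path. Of every 100 steps computed alike whose labelled atoms bear over 0.10 e less charge, signs aside, at the transition state, acetonitrile in the conductor-like model lowers the barrier in 31, leaves it about the same in 35 and raises it in 34: this step is one of the 34 with the higher barrier; in SMD acetonitrile raises this step's barrier.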